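In `C[Se@:6](=[O:2])[CH2:1][CH2:5]c1ccco1>>C[Se:6][OH:2].c1coc([CH:5]=[CH2:1])c1`, the selenium atom Se6 of the reactant carries a methyl group and the doubly bonded oxygen O2, and a two-carbon chain links it to a furan ring. The step drawn here, read from left to right, is a selenoxide syn elimination.

The chain begins at the methylene carbon C1, which is bonded to Se6. It ends at the methylene carbon C5, which is bonded to the ring carbon next to the ring oxygen. The furan ring has five atoms, four carbons and one oxygen, and none of them bears a label. Se6 is drawn as a stereocentre with a specified configuration. H5 is one of the two hydrogens on C5, while C1 bears two hydrogens that carry no label. O2 is bonded to Se6 alone.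

One bond forms, H5-O2, joining the oxygen to the hydrogen that comes from C5. Two bonds break: H5-C5 and C1-Se6. The bond C5-C1 rises to a double bond, and Se6-O2 drops to a single bond. At the saddle point, the reacting atoms O2, H5, C5, C1 and Se6 form a ring of five atoms.

Two molecules stand on the right. In `[CH2:1]=[CH:5]c1ccco1`, C5 now bears the furan ring and one hydrogen, and C1 is a methylene end of the new double bond. In `C[Se:6][OH:2]`, Se6 bears the methyl group and a new hydroxyl group made up of O2 and the former H5.

Counted from the reactant at its lowest located minimum: electronic energies, gas phase, geometries from B3LYP-D3(BJ)/def2-SVP throughout. This step's barrier is 22.0 kcal/mol at M06-2X/def2-TZVP and 23.1 kcal/mol at ωB97M-V/def2-TZVP: it moves by +1.1 kcal/mol. Among the 57 steps of its class computed alike the median move is +0.8 kcal/mol; between +0.4 kcal/mol and +1.1 kcal/mol lie eight of ten: this step lies at the upper edge of that span. What to allow for on a next step of this class computed alike: 0.4 kcal/mol around the barrier at M06-2X/def2-TZVP with the class's median added, as in eight of ten or more of these steps. For this step too the sum came within the allowance: 22.8 kcal/mol, 0.3 kcal/mol from its barrier at ωB97M-V/def2-TZVP; taken as it is, the barrier at M06-2X/def2-TZVP misses that at ωB97M-V/def2-TZVP by 1.1 kcal/mol; this step is itself among the 57 steps counted.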